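The first reaction is drawn as `C=[C:13]=[CH2:12].N[C:14](=[O:4])[CH3:11]>>C=[C:13]([O:4][C:14](N)=[CH2:11])[CH3:12]`, and the second reaction as `C[N:7]=[C:3]=O.O[CH:8]=[CH2:10]>>C[N:7]1[C:3](=O)[CH:8](O)[CH2:10]1`. Of the union of allene with acetamide, in which a hydrogen moves across to the allene, and the closure of a four-membered ring from methyl isocyanate and vinyl alcohol, which has the higher barrier in electronic energy, which in free energy, and how do the two gaps compare?

Start with the left side of the first reaction. `C=[C:13]=[CH2:12]` is allene: three carbons in a row joined by two double bonds, with a methylene group at either end and C13 in the middle. The end labelled C12 is the one that reacts; the other end carries no label and retains its double bond to C13. Its partner, `N[C:14](=[O:4])[CH3:11]`, is acetamide: a carbonyl group in which C14 is double-bonded to O4, an amino group on C14, and a methyl group whose carbon is C11. One of the three hydrogens of that methyl group is called H11 here, after the carbon it starts on.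

Two bonds form. O4-C13 forms and ties the two molecules into one chain through the carbonyl oxygen. H11-C12 forms and turns the labelled end of allene into a methyl group. One bond breaks: C11-H11 breaks, and the methyl carbon of acetamide becomes a methylene end. Three further bonds change their order: C11-C14 rises to a double bond, C14-O4 drops to a single bond and C12-C13 drops to a single bond. All of these changes belong to the same step, and at the transition state the reacting atoms form a ring of six: H11, C11, C14, O4, C13 and C12.

The product, `C=[C:13]([O:4][C:14](N)=[CH2:11])[CH3:12]`, has O4 as a bridge between two carbons, each of which carries a double bond to a methylene group. On one side of O4 stands C13, with the new methyl group and the unlabelled methylene end of the former allene. On the other side stands C14, with the amino group and the methylene end C11. What was a carbonyl group and a methyl group at the start is at the end an ether oxygen and a carbon-carbon double bond, and the drawing of the product holds no carbonyl group.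

The second reaction starts from `C[N:7]=[C:3]=O`, methyl isocyanate: a methyl group on N7, N7 double-bonded to C3, and C3 double-bonded to an oxygen that carries no label. Its partner, `O[CH:8]=[CH2:10]`, is vinyl alcohol: a carbon-carbon double bond between C8 and C10, with a hydroxyl group on C8 and C10 as the methylene end. Two bonds form here as well. C3-C8 forms and joins the isocyanate carbon to the carbon that bears the hydroxyl group. N7-C10 forms and joins the nitrogen to the methylene end. Two bonds change their order: C8-C10 drops to a single bond and N7-C3 drops to a single bond. Of the two double bonds at C3, the one to N7 takes part; the oxygen on C3 is doubly bonded on both sides. At the transition state the reacting atoms form a ring of four.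

The product, `C[N:7]1[C:3](=O)[CH:8](O)[CH2:10]1`, is a four-membered lactam, and N7, C3, C8 and C10 make up its ring. What stands at the end that was absent at the start is a ring and an amide group, with C3 as its carbonyl carbon.

Each drawing holds seven atoms other than hydrogen and shows no formal charge. Allene and methyl isocyanate each have a central carbon with two double bonds, and in each reaction that central carbon gains a new bond to the partner. In each reaction both new bonds run from one molecule to the other. The two part in what the new bonds join: one bond to hydrogen and one to oxygen in the first reaction, a carbon-carbon and a carbon-nitrogen bond in the second. The product of the first reaction is an open chain, that of the second a ring. A hydrogen changes its place in the first drawing, and every hydrogen of the second stays where it was drawn.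

Read off the two drawings, one or more of the bonds that form or break in the first reaction end at a hydrogen atom, in the second reaction none does; both start from two molecules and end as one; the two are paired because their electronic barriers lie within 5.0 kcal/mol, their heavy atoms within three, they share no molecule and are not of one class.

All barriers here stand at ωB97M-V/def2-TZVP on geometries from B3LYP-D3(BJ)/def2-SVP in the gas phase; each barrier is counted from the separated molecules. Temperature 298.15 K; zero-point and thermal terms from a frequency calculation at B3LYP-D3(BJ)/def2-SVP.

The first reaction's barrier in kcal/mol: electronic energy 46.7; with zero-point energy 45.8; enthalpy 44.5; free energy (harmonic, 1 atm) 57.6; free energy (low modes after Grimme, 1 M) 55.7.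

From electronic energy to free energy, the second reaction's barrier in kcal/mol reads 42.8 (electronic energy), 43.7 (zero-point energy added), 42.5 (enthalpy), 56.6 (free energy, harmonic, 1 atm), 54.4 (free energy, low modes after Grimme, 1 M).

On the left of each drawing stand two neutral molecules, and on the right a single product holds all their atoms. From 1 atm to 1 M both free-energy barriers fall by 1.9 kcal/mol at 298.15 K (RT ln 24.46): in each reaction two molecules become one saddle point. What is left of the last step once the standard state is set aside, about -0.1 in the first reaction and about -0.3 kcal/mol in the second, is the low modes' treatment after Grimme.

The first reaction's barrier is the higher in both: by 3.9 kcal/mol in electronic energy and by 1.3 kcal/mol in free energy (low modes after Grimme, 1 M), a gap narrower by 2.6 kcal/mol.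

Step by step, the first reaction's barrier less the second's changes by -1.8 with zero-point energy, by -0.1 on the way to enthalpy, by -1.0 on the way to free energy and by +0.3 kcal/mol in the last step: together -2.6 kcal/mol, from +3.9 kcal/mol in electronic energy to +1.3 kcal/mol in free energy (low modes after Grimme, 1 M); a plus raises the first reaction's barrier against the second's.

No other step moves the gap as far as zero-point energy does; that step leads in 57 of every 100 pairs of this kind (a hydrogen at the changing bonds in one reaction alone; both from two molecules to one) drawn as this one is, computed alike, in which one step leads at all.

With zero-point energy the first reaction's barrier changes by -0.9 and the second reaction's by +0.9 kcal/mol: the lower step, by 1.8 kcal/mol, is the first reaction's.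

C11-H11 joins one hydrogen to the methyl carbon of acetamide, the carbon next to C14 on the left side of the drawing. With the bonds to hydrogen counted on each drawing, above 2,500 cm-1 the first reaction has nine modes in the two separate molecules and eight at the saddle point, the second seven and seven; in both the first count equals the number of bonds to hydrogen atoms; the first reaction has one such mode fewer at its saddle point and one bond to hydrogen that breaks, C11-H11; the second reaction has none fewer and none that breaks. Splitting each drawing's motions into stretches of bonds to hydrogen and everything else, of the two zero-point steps the modes above 2,500 cm-1 give -4.3 in the first reaction and -0.4 kcal/mol in the second, 3.9 kcal/mol apart, the lower in the first reaction; all other modes together give +3.4 in the first and +1.3 kcal/mol in the second. In the pair at hand, allene with acetamide beside methyl isocyanate with vinyl alcohol, the zero-point step is the lower where a hydrogen is among the atoms whose bonds form or break, as in 67 of 100 pairs of this kind; here every pair of the kind is counted, whichever step leads, and only the two zero-point steps are compared. In the first reaction one stretch of a bond to hydrogen, a mode above 2,500 cm-1, is there in the two separate molecules and not at the saddle point: that of the bond that breaks; its zero-point energy comes off the barrier; of the 3.9 kcal/mol that the modes above 2,500 cm-1 put between the two zero-point steps, all other modes together take back 2.1 kcal/mol.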